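The forecaster saw the structures, the bonds that change, the level and the medium; it saw no number of the calculation. The step as drawn is `CS[C:10]1=[C:11](C)[C@:9]2(F)[C:1](=O)[O:6][C@H:7]1[CH:5]=[CH:8]2>>O=[C:1]=[O:6].CS[c:10]1[cH:7][cH:5][cH:8][c:9](F)[c:11]1C`. As drawn, from left to right, this step is a retro-Diels-Alder loss of carbon dioxide from the bicyclic adduct of a 2-pyrone and an alkyne. The six-membered carbocycle of the reactant runs through C9, C11, C10, C7, C5 and C8. C9 carries the fluorine, C11 the methyl group and C10 the methylthio group. A double bond joins C10 and C11, and another joins C5 and C8, while C5, C7 and C8 each carry one hydrogen. The lactone bridge spans C9 and C7: C1 is the carbonyl carbon bonded to C9, and O6 is the ring oxygen bonded to C7. Two bonds break, C9-C1 and C7-O6. The bridge leaves as carbon dioxide, and the carbocycle remains as the benzene ring of the product, with fluorine on C9, methyl on C11 and methylthio on C10.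

The forecaster reasoned that the barrier would come from the need to stretch two bonds before the stabilization of the new ring is realized. The forecaster judged the carbon-oxygen bond to be the weaker and more polarized of the two. It reasoned that O6 could carry negative charge on stretching, and that the sulfur on C10 could help C7 bear positive character, though the latter is probably mistaken, since the sulfur's lone pair donates toward C11, not C7. The forecaster expected C7-O6 to be the longer of the two at the saddle point. The fluorine on C9 should give that carbon no help in passing electron density into the ring, and it should keep C9-C1 somewhat shorter. The forecaster argued that the same fluorine would add somewhat to the barrier. The forecaster concluded that both bonds would be substantially but not fully broken at the saddle point, and that the transition state would be central. The forecaster guessed a figure for the barrier and one for each of the two distances.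

What follows is electronic energy at ωB97M-V/def2-TZVP on geometries from B3LYP-D3(BJ)/def2-SVP in the gas phase wherever nothing else is named, with each barrier counted from the reactant at its lowest located minimum. For the climb to the saddle point, the calculation gives a barrier in electronic energy above the reactant at its lowest located minimum at ωB97M-V/def2-TZVP//B3LYP-D3(BJ)/def2-SVP in the gas phase that comes to 19.5 kcal/mol. The blind forecast of 30.0 kcal/mol for the barrier in electronic energy above the reactant at its lowest located minimum at ωB97M-V/def2-TZVP//B3LYP-D3(BJ)/def2-SVP in the gas phase was 10.5 kcal/mol too high. The whole step comes with a -44.4 kcal/mol reaction energy in electronic energy between the separate, relaxed molecules of the two sides at ωB97M-V/def2-TZVP//B3LYP-D3(BJ)/def2-SVP in the gas phase.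

The optimised saddle point has a single imaginary frequency of 591i cm-1. Of the stretching of the two breaking bonds in the imaginary mode, C9-C1 makes up 46%. Along the carbon-carbon bond, the path opens with a C9-C1 distance of 1.56 Å at the reactant end of the path and reaches a C9-C1 distance of 1.76 Å at the transition state. The forecast of 2.12 Å for C9-C1 was 0.36 Å too long. The carbon-oxygen bond shows a C7-O6 distance of 1.47 Å at the reactant end of the path and then a C7-O6 distance of 1.91 Å at the transition state. The forecast of 2.25 Å for C7-O6 was 0.34 Å too long.

The bond orders are of Wiberg's kind, in the IAO basis and the charges are IAO charges, at B3LYP-D3(BJ)/def2-SVP. In the carbocycle, the transition state has a bond order of 1.72 for C8-C5 at the transition state and a bond order of 1.61 for C11-C10, beside a bond order of 1.16 for C5-C7 and a bond order of 1.15 for C7-C10. At C9 the ring bonds stand at a bond order of 1.08 for C9-C8 and a bond order of 1.05 for C9-C11. The departing bridge has a bond order of 1.40 for O6-C1. Of the two breaking bonds, the bond order of C7-O6 at the transition state, 0.46, is smaller than that of C9-C1, 0.61. C9-C1 has covered 29% of the way to its product bond order at the transition state, and C7-O6 has covered 48% of the way to its product bond order. At the transition state, C7-O6 is further along than C9-C1. Along the path the bonds change in one stage. On average the two breaking bonds stand at 39% of their change in bond order at the transition state. The blind forecast that the transition state would be central does not hold: the saddle point is early.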